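`C=N[CH:3]([OH:6])[CH:1](C)[CH:9]=[O:7]`

As drawn, a hydroxyl group and an imine nitrogen sit on C3, while a methyl group and an aldehyde carbon, C9, sit next door on C1: `C=N[CH:3]([OH:6])[CH:1](C)[CH:9]=[O:7]>>C/[CH:1]=[CH:9]/[OH:7].C=N[CH:3]=[O:6]`. The bonds that change in this step: a hydrogen-oxygen bond forms, a carbon-carbon bond breaks, a hydrogen-oxygen bond breaks, a carbon-carbon single bond becomes a double bond, a carbon-oxygen single bond becomes a double bond and a carbon-oxygen double bond becomes a single bond; the members of its class, steps that start from one molecule, drawn from two public data sets and recomputed here, share this pattern. Membership goes by the changing bonds and by which of them share an atom, not by what else the molecule bears; the largest member has 10 non-hydrogen atoms. The reactant is a single open chain with C1 in the middle, joined to both C3 and C9. C3 bears one hydrogen and the hydroxyl group O6-H6, and its nitrogen is doubly bonded to a methylene end. C9 bears one hydrogen and a double bond to O7. C1 bears one hydrogen as well as its methyl group. C1-C3 breaks, and the one molecule comes apart into two. O6-H6 breaks and O7-H6 forms, which hands H6 from one oxygen to the other. At the saddle point, the reacting atoms C1, C3, O6, H6, O7 and C9 form a ring of six atoms. One product is an enol, new in its double bond between C1 and C9, drawn trans, with a hydroxyl group on C9 made from O7 and H6. In the other product, C3 has a new double bond to O6, giving a formyl group on the nitrogen. Both barriers are electronic energies in the gas phase, counted from the minimum at the reactant end of the path, on geometries from B3LYP-D3(BJ)/def2-SVP. -0.2 kcal/mol: by so much this step's barrier moves from B3LYP/def2-SVP, 30.1 kcal/mol, to B3LYP-D3(BJ)/def2-SVP, 29.9 kcal/mol. Of its class 36 steps are computed alike: for them that move has a median of -0.5 kcal/mol, and eight of ten lie between -0.8 kcal/mol and 0.0 kcal/mol: this step lies inside that span. A small median move, -0.5 kcal/mol: the allowance is what to mind; take the barrier at B3LYP/def2-SVP of a next step computed alike and add the median of its class; the barrier at B3LYP-D3(BJ)/def2-SVP should lie within 0.5 kcal/mol of that: in the class itself that held for eight of ten or more of the steps. This step's own barriers, 30.1 kcal/mol at B3LYP/def2-SVP and 29.9 kcal/mol at B3LYP-D3(BJ)/def2-SVP, differ by 0.2 kcal/mol; with the median added the sum reads 29.6 kcal/mol and misses by 0.3 kcal/mol: within the allowance; here the barrier at B3LYP/def2-SVP taken as it is lies nearer than the sum. This step is one of the 36 steps counted.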